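How high is the barrier of this step, and how far does that number differ from one level of theory to another?

Two bonds have to be made in `CS(=O)(=O)[C:9]([CH:7]=[CH2:2])=[CH2:8].CN(C)C(=O)[C:5]#[CH:1]>>CN(C)C(=O)[C:5]1=[CH:1][CH2:8][C:9](S(C)(=O)=O)=[CH:7][CH2:2]1`: C2-C5 and C8-C1. No bond breaks outright. C5-C1 drops from a triple to a double bond, C2-C7 and C9-C8 each drop to a single bond, and C7-C9 rises to a double bond. The product carries a ring of six atoms, C5, C1, C8, C9, C7 and C2, with the methylsulfonyl group on C9 and the dimethylamide group on C5.

The step drawn here, read from left to right, is a Diels-Alder reaction with an alkyne as the dienophile. Turning an acyl group about its bond to the alkyne carbon can give more than one saddle point, and only one of them is given here, so its barrier is not shown to be the lowest; a check of eight reactions of amide, aldehyde, trifluoromethyl ketone and diester alkynes (b3lyp-d3bj with def2-svp, up to five starts each) found two to four, the two lowest about the same in height on six, close on two.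

The saddle point and the minima on both sides were optimised at B3LYP-D3(BJ)/def2-SVP, and at that saddle point the reacting atoms form a ring of six atoms. Every other level here is a single point on those structures. How high does the saddle point stand above the separated molecules, and what energy lies between the two sides of the reaction?

For the energies, unless the sentence names something else, read every energy as electronic energy at B3LYP-D3(BJ)/def2-SVP in the gas phase and every barrier as measured from the separated molecules. The calculation gives a barrier that comes to 8.2 kcal/mol in electronic energy above the separated molecules at B3LYP-D3(BJ)/def2-SVP in the gas phase. Next comes a -70.6 kcal/mol reaction energy in electronic energy between the separate, relaxed molecules of the two sides at B3LYP-D3(BJ)/def2-SVP in the gas phase.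

Five other levels remain, and each can be asked the same two questions. Start with B3LYP/6-31G(d). This step has a barrier that comes to 17.6 kcal/mol in electronic energy above the separated molecules at B3LYP/6-31G(d)//B3LYP-D3(BJ)/def2-SVP in the gas phase. Beside it stands a -63.9 kcal/mol reaction energy in electronic energy between the separate, relaxed molecules of the two sides at B3LYP/6-31G(d)//B3LYP-D3(BJ)/def2-SVP in the gas phase. Against the geometry's own level, with B3LYP-D3(BJ)/def2-SVP as the reference, B3LYP/6-31G(d)//B3LYP-D3(BJ)/def2-SVP gives a barrier, counted from the separated molecules, that is 9.4 kcal/mol higher, in electronic energy in the gas phase.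

Two further levels differ from each other in basis set alone. What does ωB97X-D/def2-SVP give? The answer is a barrier that comes to 12.5 kcal/mol in electronic energy above the separated molecules at ωB97X-D/def2-SVP//B3LYP-D3(BJ)/def2-SVP in the gas phase, and next comes a -77.0 kcal/mol reaction energy in electronic energy between the separate, relaxed molecules of the two sides at ωB97X-D/def2-SVP//B3LYP-D3(BJ)/def2-SVP in the gas phase. As a shift, with B3LYP-D3(BJ)/def2-SVP as the reference, ωB97X-D/def2-SVP//B3LYP-D3(BJ)/def2-SVP gives a barrier, counted from the separated molecules, that is 4.3 kcal/mol higher, in electronic energy in the gas phase.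

And ωB97X-D/def2-TZVP? Here the step has a barrier that comes to 15.5 kcal/mol in electronic energy above the separated molecules at ωB97X-D/def2-TZVP//B3LYP-D3(BJ)/def2-SVP in the gas phase. Beside it stands a -69.7 kcal/mol reaction energy in electronic energy between the separate, relaxed molecules of the two sides at ωB97X-D/def2-TZVP//B3LYP-D3(BJ)/def2-SVP in the gas phase. As a shift, with B3LYP-D3(BJ)/def2-SVP as the reference, ωB97X-D/def2-TZVP//B3LYP-D3(BJ)/def2-SVP gives a barrier, counted from the separated molecules, that is 7.3 kcal/mol higher, in electronic energy in the gas phase.

Now turn to M06-2X/6-311+G(d,p). The saddle point has a barrier that comes to 13.3 kcal/mol in electronic energy above the separated molecules at M06-2X/6-311+G(d,p)//B3LYP-D3(BJ)/def2-SVP in the gas phase. The two sides show a -67.3 kcal/mol reaction energy in electronic energy between the separate, relaxed molecules of the two sides at M06-2X/6-311+G(d,p)//B3LYP-D3(BJ)/def2-SVP in the gas phase. As a shift, with B3LYP-D3(BJ)/def2-SVP as the reference, M06-2X/6-311+G(d,p)//B3LYP-D3(BJ)/def2-SVP gives a barrier, counted from the separated molecules, that is 5.1 kcal/mol higher, in electronic energy in the gas phase.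

That leaves PBE0-D3(BJ)/def2-TZVP. The saddle point has a barrier that comes to 9.0 kcal/mol in electronic energy above the separated molecules at PBE0-D3(BJ)/def2-TZVP//B3LYP-D3(BJ)/def2-SVP in the gas phase. The two sides show a -74.8 kcal/mol reaction energy in electronic energy between the separate, relaxed molecules of the two sides at PBE0-D3(BJ)/def2-TZVP//B3LYP-D3(BJ)/def2-SVP in the gas phase. As a shift, with B3LYP-D3(BJ)/def2-SVP as the reference, PBE0-D3(BJ)/def2-TZVP//B3LYP-D3(BJ)/def2-SVP moves the barrier, counted from the separated molecules, by no more than 0.8 kcal/mol, in electronic energy in the gas phase: the two values count as about the same.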